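A: What did the forecaster have to go on? Only the drawn structures, the list of bonds that change, the method and the medium. It had no energy, no length and no bond order from the calculation.

B: Then let us read what it read. The reactant is `[H]/N=[CH:9]/[C@:1]1(C)C[N-:4][O+]=[CH:8]1`, the product `[H]/N=[CH:9]/[N:4]1C[C:1](C)=[CH:8]O1`.

A: The reactant is a five-membered ring. C1 is a quaternary carbon that bears a methyl group and the imine carbon C9. One methylene group separates C1 from N4. N4 carries a formal negative charge, and the oxygen next to it carries a formal positive charge and is doubly bonded to C8.

B: And the change?

A: C1-C9 breaks and N4-C9 forms. In the drawings C1-C8 rises to a double bond, the bond from C8 to oxygen drops to a single bond, and both formal charges are gone in the product. The reacting atoms make a ring of four atoms at the saddle point.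

B: How did the forecaster get from there to a barrier?

A: The forecaster reasoned that the pi system of the migrating imidoyl group could stabilise the bridging carbon. It thought the anionic nitrogen should be a strong nucleophile. Against that, the forecaster argued that C9 would have to span two ring atoms set one methylene apart, and that the stabilisation of the carbon-oxygen double bond would be given up early on.

B: And the geometry?

A: The forecaster expected a strongly exothermic step, because both charges would be discharged at once. It reasoned that the transition state should therefore resemble the reactant. It expected the breaking bond to be stretched only in part, and the forming bond should be the longer of the two.

B: Start with the geometry, then. Where does the bond to nitrogen stand?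

A: The optimised saddle point has N4-C9 measuring 2.07 Å at the transition state. The forecast of 2.10 Å for N4-C9 was 0.03 Å too long, which counts as a hit.

B: Now the bond to the ring carbon.

A: It starts with C1-C9 measuring 1.53 Å at the reactant end of the path, and the saddle point shows C1-C9 measuring 1.91 Å at the transition state. On that distance, the forecast of 2.05 Å for C1-C9 was 0.14 Å too long, which counts as a hit.

B: How far have the bonds come in bond order?

A: A convention comes in here: charges are IAO charges and bond orders are Wiberg bond orders in the IAO basis, at B3LYP-D3(BJ)/def2-SVP. By that count, the two forming and breaking bonds have made 40% of their change in bond order on average at the transition state. As for the position on the path, the blind forecast that the transition state would be early holds: this is an early transition state.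

B: Then the energies. What is their convention?

A: For all of them, what follows is electronic energy at ωB97M-V/def2-TZVP on geometries from B3LYP-D3(BJ)/def2-SVP in the gas phase wherever nothing else is named, with each barrier counted from the minimum at the reactant end of the path. The two ends of the path are separated by a -45.1 kcal/mol reaction energy in electronic energy between the minima at the two ends of the path at ωB97M-V/def2-TZVP//B3LYP-D3(BJ)/def2-SVP in the gas phase.

B: And the height of the saddle point?

A: The calculation gives a barrier of 21.3 kcal/mol in electronic energy above the minimum at the reactant end of the path at ωB97M-V/def2-TZVP//B3LYP-D3(BJ)/def2-SVP in the gas phase. The blind forecast of 27.0 kcal/mol for the barrier in electronic energy above the minimum at the reactant end of the path at ωB97M-V/def2-TZVP//B3LYP-D3(BJ)/def2-SVP in the gas phase was 5.7 kcal/mol too high.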